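What can be read off the drawing before any number is asked for? The reactant is `C=C(O)C[C@H](C)C(=O)O`, with labels `C[C@@H:4](C[C:9](O)=[CH2:6])[C:3](=O)O`. C4 is a stereocentre that carries a methyl group, a hydrogen, a methylene carbon and the carboxyl carbon C3. The methylene carbon links C4 to C9. C9 bears a hydroxyl group and is joined by a double bond to the terminal methylene carbon C6. The product is `C[C@H:4]1C[C@@:9]1(O)[CH2:6][C:3](=O)O`. In it C4, the linking methylene carbon and C9 make up a three-membered ring, and the carboxyl group hangs on C6. So C4-C9 forms, C3-C6 forms, C4-C3 breaks, and C9-C6 drops to a single bond.

What would one say from the structures alone? The forecaster reasoned that C6 would reach for the carboxyl carbon as the opening motion. It reasoned that C3 could take on added bonding while still attached to C4, so the new link to C6 should be made ahead of the rupture at C4. The forecaster pictured the rupture as coupled to the closure onto C9, and it concluded that a single transition state would carry two distinguishable stages of bonding change. The forecaster judged the carboxyl carbon a poor migrating group and the enol a weak partner for it, so the barrier should be very high. It thought that bond making on the carboxyl side would have gone a long way by the top, so the transition state should lie past the midpoint.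

Two conventions have to be fixed before anything can be checked. For the energies, barriers are counted from the minimum at the reactant end of the path; unless something else is named they are given in electronic energy, in the gas phase, at B3LYP-D3(BJ)/def2-SVP. For the bonding, by bond order is meant the Wiberg bond order in the IAO basis.

Where do the four reacting atoms stand at the top of the path? In the calculation, at 49% of the stretch of the path in which the bonds change the electronic energy at B3LYP-D3(BJ)/def2-SVP in the gas phase is 73.6 kcal/mol above the minimum at the reactant end of the path, with C4-C9 at 2.07 Å (bond order 0.20), C3-C6 at 1.57 Å (0.84), C4-C3 at 1.91 Å (0.58). The reacting atoms there form a ring of four atoms. On the position of that summit, the blind forecast that the transition state would be late does not hold: judged by how far the bond changes have come, the transition state is central.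

Which of the bonds at C3 moves ahead of the other? The forecast that C3-C6 would change before C4-C3 along the path holds: along the path C4-C3 lags behind C3-C6. The ring-closing bond has its own marker: C4-C9 is half changed at 64% of the stretch of the path in which the bonds change. And how many stages does the path have? The blind forecast that the path would run in two stages does not hold: the path runs in one stage.

What remains to be looked at near the product end is how close C4 has come to C9 and how distant C3 is from C4. There, at 99% of the stretch of the path in which the bonds change the electronic energy at B3LYP-D3(BJ)/def2-SVP in the gas phase is 33.5 kcal/mol above the minimum at the reactant end of the path, with C4-C9 at 1.67 Å (bond order 0.83), C3-C6 at 1.51 Å (0.96), C4-C3 at 2.57 Å (0.03).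

How high is the climb? The path's own summit corresponds to a 73.6 kcal/mol barrier in electronic energy above the minimum at the reactant end of the path at B3LYP-D3(BJ)/def2-SVP in the gas phase. A single-point energy on the same geometries yields a 73.0 kcal/mol barrier in electronic energy above the minimum at the reactant end of the path at ωB97M-V/def2-TZVP//B3LYP-D3(BJ)/def2-SVP in the gas phase. As to the height, the blind forecast of 56.0 kcal/mol for the barrier in electronic energy above the minimum at the reactant end of the path at B3LYP-D3(BJ)/def2-SVP in the gas phase came out 17.6 kcal/mol too low.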